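Start with the step as drawn, `CC1(C=O)CC[C:9](=[O+:3][O-:8])[CH2:5]C1>>C[C@]1(C=O)CC[C:9]([O:3][OH:8])=[CH:5]C1`, and ask yourself what sits at the reacting atoms. C9 is a ring carbon, and it carries the carbonyl oxide group: O3 is bonded to C9, and O8 stands at the end of the group. Right beside C9 you find C5, a ring methylene that holds H5 and one further hydrogen. As drawn, from left to right, this step is a 1,4-shift of a hydrogen from the syn alkyl group of a carbonyl oxide to its end oxygen.

What is the reactant as a whole? It is a ring of six carbons. At the ring position across from C9 stands a quaternary carbon with a methyl group and a formyl group. Where are the formal charges? As drawn, O3 bears the positive one and O8 the negative one.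

Which bonds change? H5-C5 breaks and H5-O8 forms. C5-C9 rises to a double bond, and C9-O3 drops to a single bond. And what is new in the product, `C[C@@]1(C=O)C[CH:5]=[C:9]([O:3][OH:8])CC1`? You now have a cyclohexene with a hydroperoxy group on C9. O8 bears the former H5, C5 bears a single hydrogen, and the formal charges on O3 and O8 are gone.

Measured from the reactant at its lowest located minimum, the two barriers share one level, B3LYP-D3(BJ)/def2-SVP, which also gave geometries and harmonic frequencies; the gas counts as ideal, 1 atm, 298.15 K; in this class one molecule passes through the saddle point. A Gibbs free energy of activation adds to the electronic barrier the changes in zero-point energy, thermal enthalpy and, times minus the temperature, entropy. A barrier of 13.9 kcal/mol in free energy stands beside this step's electronic barrier of 16.1 kcal/mol: the correction is -2.2 kcal/mol. The corrections of 63 counted steps of the class have a median of -2.4 kcal/mol; four fifths lie from -3.4 kcal/mol to -2.0 kcal/mol; the step told here lies inside that range. A margin of 1.0 kcal/mol around the electronic barrier less 2.4 kcal/mol took in at least four in five of these steps: keep it for a further step. For this step the median correction gives 13.7 kcal/mol, the computed barrier 13.9 kcal/mol: a gap of 0.2 kcal/mol, inside the margin.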